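Two molecules meet in this step: `C[CH2:7][OH:4].COC[C:5](c1ccccn1)=[O:3]>>C[CH:7]=[O:4].COC[C@@H:5](c1ccccn1)[OH:3]`. On the left stands the alcohol `C[CH2:7][OH:4]`, in which C7 carries a methyl group, the hydroxyl oxygen O4, the hydrogen H7 and one further hydrogen, while O4 carries H4. Beside it stands the ketone `COC[C:5](=[O:3])c1ccccn1`. Its carbonyl carbon C5 is double-bonded to O3 and bears two groups: a methoxymethyl group and a pyridine ring, joined through the ring carbon next to the ring nitrogen.

Comparing the two sides of the drawing, H7 moves from C7 to C5 and H4 moves from O4 to O3. Two bonds form, H7-C5 and H4-O3, and two break, H7-C7 and O4-H4. C7-O4 rises to a double bond, and C5-O3 drops to a single bond. As drawn, from left to right, this step is an uncatalysed transfer of two hydrogens from an alcohol to a carbonyl group.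

The saddle point of this step and the minima on both sides were optimised at B3LYP-D3(BJ)/def2-SVP. The two further levels, PBE0-D3(BJ)/def2-TZVP and ωB97M-V/def2-TZVP, are single points on those geometries. A drawing carries no energy, so the open matters can only be put as questions. How far does the barrier of this one saddle point differ from level to level? How high is it at each of the three? And what separates the two sides of the step at each level?

Unless the sentence names something else, read every energy as electronic energy at B3LYP-D3(BJ)/def2-SVP in the gas phase and every barrier as measured from the separated molecules.

Consider the differences between levels ahead of the barriers themselves. For the first of the two single points, going from B3LYP-D3(BJ)/def2-SVP to PBE0-D3(BJ)/def2-TZVP//B3LYP-D3(BJ)/def2-SVP, in electronic energy in the gas phase, raises the barrier, counted from the separated molecules, by 1.7 kcal/mol. For the second single point, going from B3LYP-D3(BJ)/def2-SVP to ωB97M-V/def2-TZVP//B3LYP-D3(BJ)/def2-SVP, in electronic energy in the gas phase, raises the barrier, counted from the separated molecules, by 8.5 kcal/mol.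

The barriers can now be stated in the same order. The level of the optimisation itself gives a barrier that comes to 20.3 kcal/mol above the separated molecules, in electronic energy at B3LYP-D3(BJ)/def2-SVP in the gas phase. The first single point yields a barrier that comes to 22.0 kcal/mol above the separated molecules, in electronic energy at PBE0-D3(BJ)/def2-TZVP//B3LYP-D3(BJ)/def2-SVP in the gas phase. The second single point returns a barrier that comes to 28.8 kcal/mol above the separated molecules, in electronic energy at ωB97M-V/def2-TZVP//B3LYP-D3(BJ)/def2-SVP in the gas phase.

The last question leaves the saddle point aside and sets the alcohol and ketone on the left against the aldehyde `CC=O` and the alcohol `COC[C@H](O)c1ccccn1` on the right. The level of the optimisation gives a reaction energy that comes to -1.4 kcal/mol between the separate, relaxed molecules of the two sides, in electronic energy at B3LYP-D3(BJ)/def2-SVP in the gas phase. The first single point yields a reaction energy that comes to -1.1 kcal/mol between the separate, relaxed molecules of the two sides, in electronic energy at PBE0-D3(BJ)/def2-TZVP//B3LYP-D3(BJ)/def2-SVP in the gas phase. The second single point returns a reaction energy that comes to -1.3 kcal/mol between the separate, relaxed molecules of the two sides, in electronic energy at ωB97M-V/def2-TZVP//B3LYP-D3(BJ)/def2-SVP in the gas phase.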